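`COC(=O)CC[C@H:7]([CH2:6]C)[O:9][C:2](SC)=[S:3]`

On the left of this step stands a secondary carbon, C7, which carries the oxygen O9 and a two-carbon chain ending in the methyl ester group. Next to it, C6 bears a methyl group and the hydrogen H6. O9 is joined to C2, which bears a methylthio group and a double bond to the sulfur S3. The step as drawn is `COC(=O)CC[C@H:7]([CH2:6]C)[O:9][C:2](SC)=[S:3]>>COC(=O)CC/[CH:7]=[CH:6]/C.CS[C:2](=[O:9])[SH:3]`.

The step drawn here, read from left to right, is a Chugaev elimination.

On the right stands an alkene with C6 and C7 as its double-bond carbons, beside a small molecule in which C2 holds O9 by a double bond and S3 carries the former H6. Reading the two sides against each other, H6-S3 forms, while H6-C6 and C7-O9 break. In the same step, C6-C7 rises to a double bond, O9-C2 rises to a double bond and C2-S3 drops to a single bond. At the saddle point the reacting atoms form a ring of six atoms.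

The saddle point and the minima on both sides were optimised at B3LYP-D3(BJ)/def2-SVP, and each other level is a single point on those structures. Which way does each of those levels take the barrier, and by how much? How high is the barrier at each one, and what reaction energy belongs to it?

The setting, unless another is named: electronic energy, B3LYP-D3(BJ)/def2-SVP, the gas phase, with a barrier measured from the reactant at its lowest located minimum.

The levels built on the same functional as the geometry come first, then the three built on others. For the first of them, from B3LYP-D3(BJ)/def2-SVP to B3LYP/6-31G(d)//B3LYP-D3(BJ)/def2-SVP the barrier, counted from the reactant at its lowest located minimum, moves by 1.0 kcal/mol: the two values count as about the same (this shift includes the effect of dropping the dispersion correction); both barriers are in electronic energy in the gas phase. For the second, from B3LYP-D3(BJ)/def2-SVP to B3LYP-D3(BJ)/def2-TZVP//B3LYP-D3(BJ)/def2-SVP the barrier, counted from the reactant at its lowest located minimum, falls by 2.6 kcal/mol; both barriers are in electronic energy in the gas phase. Among the remaining three, from B3LYP-D3(BJ)/def2-SVP to M06-2X/def2-TZVP//B3LYP-D3(BJ)/def2-SVP the barrier, counted from the reactant at its lowest located minimum, rises by 6.5 kcal/mol; both barriers are in electronic energy in the gas phase. Next, from B3LYP-D3(BJ)/def2-SVP to PBE0-D3(BJ)/def2-SVP//B3LYP-D3(BJ)/def2-SVP the barrier, counted from the reactant at its lowest located minimum, rises by 2.2 kcal/mol; both barriers are in electronic energy in the gas phase. Finally, from B3LYP-D3(BJ)/def2-SVP to ωB97X-D/6-311+G(d,p)//B3LYP-D3(BJ)/def2-SVP the barrier, counted from the reactant at its lowest located minimum, rises by 2.4 kcal/mol; both barriers are in electronic energy in the gas phase.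

How high, then, is the barrier itself at each level? Keeping the structures of the saddle point and of the minima on both sides as B3LYP-D3(BJ)/def2-SVP gave them, the barrier in electronic energy above the reactant at its lowest located minimum in the gas phase is 37.7 kcal/mol at B3LYP-D3(BJ)/def2-SVP, 36.7 kcal/mol at B3LYP/6-31G(d), 35.1 kcal/mol at B3LYP-D3(BJ)/def2-TZVP, 44.2 kcal/mol at M06-2X/def2-TZVP, 39.9 kcal/mol at PBE0-D3(BJ)/def2-SVP and 40.1 kcal/mol at ωB97X-D/6-311+G(d,p).

Now the reaction energies, in the same order of levels. The calculation assigns the step a reaction energy of 18.0 kcal/mol at B3LYP-D3(BJ)/def2-SVP in the gas phase, in electronic energy, between the separate, relaxed molecules of the two sides. Beside it stands a reaction energy of 11.4 kcal/mol at B3LYP/6-31G(d)//B3LYP-D3(BJ)/def2-SVP in the gas phase, in electronic energy, between the separate, relaxed molecules of the two sides, and then comes a reaction energy of 11.5 kcal/mol at B3LYP-D3(BJ)/def2-TZVP//B3LYP-D3(BJ)/def2-SVP in the gas phase, in electronic energy, between the separate, relaxed molecules of the two sides. The next entry for the step is a reaction energy of 15.5 kcal/mol at M06-2X/def2-TZVP//B3LYP-D3(BJ)/def2-SVP in the gas phase, in electronic energy, between the separate, relaxed molecules of the two sides. After it comes a reaction energy of 21.3 kcal/mol at PBE0-D3(BJ)/def2-SVP//B3LYP-D3(BJ)/def2-SVP in the gas phase, in electronic energy, between the separate, relaxed molecules of the two sides, and the series closes with a reaction energy of 14.3 kcal/mol at ωB97X-D/6-311+G(d,p)//B3LYP-D3(BJ)/def2-SVP in the gas phase, in electronic energy, between the separate, relaxed molecules of the two sides.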